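`C[Si](C)(C)C[N@H+:1](C)[BH3-:4].O=[C:5]=[O:6]`

Both reactions start from the same carbon dioxide, `O=C=O`, and both turn it into the same formic acid, `O=CO`. The other partner in both is an amine-borane: N1 carries a methyl group and the hydrogen H1, and B4, bonded to N1, carries three hydrogens, among them H4. Drawn out with labels, the two reactions are `C[Si](C)(C)C[N@H+:1](C)[BH3-:4].O=[C:5]=[O:6]>>C[Si](C)(C)C[N:1](C)[BH2:4].O=[CH:5][OH:6]` and `C[N@H+:1](c1ccccc1)[BH3-:4].O=[C:5]=[O:6]>>C[N:1](c1ccccc1)[BH2:4].O=[CH:5][OH:6]`. H1 travels from N1 to O6 and H4 travels from B4 to C5. H1-O6 forms and H4-C5 forms, while H1-N1 breaks and B4-H4 breaks, all in the same step.

One thing is changed: the remaining group on N1. In one member it is (trimethylsilyl)methyl, in the other phenyl. That group sits directly on N1, an atom that loses a bond in this step, and one atom away from B4, which loses a bond too. Anyone choosing between these two amines wants three things answered. What does the swap do to the barrier? Does it show up at N1, where the group is attached, or at B4 next door? And where does each reaction end?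

Now the energies. Here the level is ωB97M-V/def2-TZVP//B3LYP-D3(BJ)/def2-SVP in the gas phase, energies are told in electronic energy and a barrier is measured from the separated molecules, save where something else is named. In the calculation, from the (trimethylsilyl)methyl member to the phenyl member the barrier in electronic energy above the separated molecules at ωB97M-V/def2-TZVP//B3LYP-D3(BJ)/def2-SVP in the gas phase goes down by 2.2 kcal/mol, from 25.1 kcal/mol to 22.9 kcal/mol.

Next come the two transition states, one bond at a time. Charges are IAO charges and bond orders are Wiberg bond orders in the IAO basis, at B3LYP-D3(BJ)/def2-SVP. The group sits on N1. The opening question is how H1 stands between N1 and O6. H1-O6 and H1-N1 are about equally far along at the transition state of the (trimethylsilyl)methyl member, and H1-O6 and H1-N1 are about equally far along at the transition state of the phenyl member. The optimised structures have 1.24 Å for H1-O6 and 1.21 Å for H4-C5 and 1.26 Å for H1-N1 and 1.59 Å for B4-H4 at the transition state of the (trimethylsilyl)methyl member, against 1.25 Å for H1-O6 and 1.24 Å for H4-C5 and 1.24 Å for H1-N1 and 1.54 Å for B4-H4 at the transition state of the phenyl member. Across the pair, the two members are about the same in the H1-O6 distance, the H4-C5 distance, the H1-N1 distance, the charge on H1, the charge on N1, the charge on H4, the charge on C5 and the charge on O6, all at the transition state.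

What differs sits next door, at boron: B4-H4 at the transition state of the (trimethylsilyl)methyl member, 1.59 Å, is longer than that bond at the transition state of the phenyl member, 1.54 Å. On that same atom, the charge on B4 at the transition state of the (trimethylsilyl)methyl member, -0.05 e, is more positive than that at the transition state of the phenyl member, -0.08 e.

Then to H4, on its way from B4 to C5. How do its two bonds compare in each member? At the transition state of the (trimethylsilyl)methyl member, H4-C5 and B4-H4 are about equally far along, and at the transition state of the phenyl member, B4-H4 and H4-C5 are about equally far along. Set beside the bond to N1, at the transition state of the (trimethylsilyl)methyl member, B4-H4 is further along than H1-N1, and at the transition state of the phenyl member, H1-N1 is less advanced than B4-H4.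

How far along the path does each transition state stand? The transition state of the (trimethylsilyl)methyl member is late, and the transition state of the phenyl member is central.

Where does each reaction end? The reaction energy in electronic energy between the separate, relaxed molecules of the two sides at ωB97M-V/def2-TZVP//B3LYP-D3(BJ)/def2-SVP in the gas phase for the phenyl member, -1.2 kcal/mol, is lower than that for the (trimethylsilyl)methyl member, 3.4 kcal/mol.

Back at the barrier, the barrier in electronic energy above the separated molecules at B3LYP-D3(BJ)/def2-SVP in the gas phase for the (trimethylsilyl)methyl member, 16.6 kcal/mol, is higher than that for the phenyl member, 15.2 kcal/mol.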